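Note to self on the loss of dihydrogen from `C[CH2:1][C:7](N)=[C:6](C)[CH3:4]`. On seeing the structures, the forecaster thought of a hydrogen elimination with no special driving force in the products. It reasoned that two strong bonds to hydrogen would have to be given up for one new bond between the hydrogens. It argued that the amino group would help somewhat by loosening the bond at the neighbouring carbon, and that the methyl groups would change nothing of weight. From this the forecaster concluded that the barrier should be very high, and it named a figure. The forecaster also held that the products would lie well above the reactant. It inferred that the transition state should therefore look like the products and be late. It expected both bonds from carbon to hydrogen to be strongly stretched there, and it expected the two hydrogens to stand close to their final distance. For the methyl bond to H4 the forecaster thought the stretch would be somewhat behind that at the other carbon, since it mistakenly held that the amino group would not act on C4; in fact the group can act there through the C7-C6 double bond.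

Now what can be read off the drawing itself, `C[C:6](=[C:7](N)[CH2:1]C)[CH3:4]>>C[C:6](/[C:7](N)=[CH:1]/C)=[CH2:4].[H][H]`. C7 carries the amino group and is double-bonded to C6. C1 is the methylene carbon of the ethyl group on C7 and holds H1. C4 is one of the two methyl carbons on C6 and holds H4. C1-H1 breaks. C4-H4 breaks. H1-H4 forms, giving `[H][H]`. In the carbon frame C1-C7 rises to a double bond, C7-C6 drops to a single bond, and C4-C6 rises to a double bond, which gives the diene `[CH2:4]=[C:6](C)/[C:7](N)=[CH:1]/C`. The six reacting atoms H1, C1, C7, C6, C4 and H4 make up one ring at the saddle point.

Geometry next. The calculation puts H1-H4 at 1.08 Å and C1-H1 at 1.51 Å and C4-H4 at 1.54 Å at the transition state. For what the electronic numbers mean: charges are IAO charges and bond orders are Wiberg bond orders in the IAO basis, at B3LYP-D3(BJ)/def2-SVP on the data set's geometries. The calculation gives H1-H4 with a bond order of 0.43 at the transition state, C1-H1 with a bond order of 0.45 and C4-H4 with a bond order of 0.45. On the two bonds from carbon to hydrogen: C1-H1 and C4-H4 are about equally far along at the transition state. On the share of change for the new bond: H1-H4 has made 43% of its change in bond order at the transition state. Over the set of three, on average the three forming and breaking bonds stand at 49% of their change in bond order. In the carbon frame the calculation gives C1-C7 with a bond order of 1.31, C7-C6 with a bond order of 1.29 and C4-C6 with a bond order of 1.41. The charges on the two hydrogens are worth keeping for later: the calculation gives H1 with a charge of 0.02 e and H4 with a charge of -0.04 e.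

Energies. Convention for these notes: the level is B3LYP-D3/TZVP in the gas phase and the energies are given in electronic energy, unless something else is named; a barrier is counted from the reactant as the data set optimised it on its own. The energies are the RGD1 data set's own, at B3LYP-D3/TZVP; the set assigned the saddle point to this reaction with a trained classifier and reports no path followed from it at a DFT level; bond orders and charges are ours, at B3LYP-D3(BJ)/def2-SVP on the data set's geometries. For the forward step the calculation gives an 80.4 kcal/mol barrier in electronic energy at B3LYP-D3/TZVP in the gas phase (above the reactant as the data set optimised it on its own). Between the two sides it gives a reaction energy of 32.4 kcal/mol in electronic energy at B3LYP-D3/TZVP in the gas phase (between the molecules of the two sides, each as the data set optimised it on its own). For the way back it gives a 48.1 kcal/mol reverse barrier in electronic energy at B3LYP-D3/TZVP in the gas phase (above the separate products, each as the data set optimised it on its own).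

Verdicts, item by item. On the height: the blind forecast of 68.0 kcal/mol for the barrier in electronic energy at B3LYP-D3/TZVP in the gas phase (above the reactant as the data set optimised it on its own) came out 12.4 kcal/mol too low. On the look of the saddle point: the blind forecast that the transition state would be late does not hold: the saddle point is central. On the distance between the two hydrogens: the blind forecast of 1.00 Å for H1-H4 at the transition state came out 0.08 Å too short, which counts as a hit. On the methyl bond to hydrogen: the forecast of 1.52 Å for C4-H4 came out 0.02 Å too short, which counts as a hit.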